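I begin where the forecaster began, with the drawing: `[C:4]1([CH2:9])=[CH:2]c2c(cc(OC)cc2)OC1(C)C.[CH:3](=[CH2:1])C(OC)=O>>c1cc(cc2OC(C)(C)[C:4](=[CH:2]c21)[CH2:9][CH2:1][CH:3]C(OC)=O)OC`. The forecaster thought that C9 of the substrate should attack C1 of the methyl acrylate. It reasoned that the spin would move to C3, next to the ester group.

In kind, the step is an addition of a carbon radical to an alkene bearing an acceptor group.

I commit to what the drawing alone gives me. C9 sits on C4, outside the ring. C3 bears the ester group. One bond forms, C9-C1. C1-C3 drops to a single bond. In the product C1 and C9 form a chain from the ring to C3.

Now the barrier, step by step, through the forecaster's eyes. The forecaster reasoned that spin was shared between C9 and C2 and passed on into the ring. It reasoned that attack at C9 would give up this stabilisation. Only the ester group would then stabilise the radical, so the step should be only modestly exothermic. That should mean a noticeably higher intrinsic barrier than for a localised radical. Polar help between the radical and the acrylate should take a little off. The forecaster assumed that this large radical would bind the acrylate by dispersion, and that much of this binding would be gone at the transition state. The forecaster judged these points together and fixed a value for the barrier.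

Then the forming bond. The forecaster reasoned that the stabilised radical and the small driving force should push C9-C1 only a little toward the longer end of the usual range, but it mistook the direction, as both favour a later transition state and a shorter forming bond.

Now I turn to the calculation. The energies and structures were computed with OrbMol v2, a neural network potential. Gas-phase electronic energy is meant, counted from the partners' complex.

I want the energy balance of the step. The step has a -8.1 kcal/mol reaction energy between the minima at either end. How high is the climb? I find a 12.5 kcal/mol barrier. The blind forecast of 15.0 kcal/mol for the barrier lay 2.5 kcal/mol too high. The barrier starts from one arrangement and conformer of the partners, and a lower one is not ruled out.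

Next, the geometry, one picture at a time. I read C1-C3 measuring 1.32 Å at the path's start, C4-C9 measuring 1.36 Å at the path's reactant end and C4-C2 measuring 1.41 Å at the path's reactant end. On the other side I read C1-C3 measuring 1.48 Å at the product end of the path, C4-C9 measuring 1.50 Å at the product end of the path and C4-C2 measuring 1.33 Å at the path's product end. Beside them stands C9-C1 measuring 1.56 Å at the product end. The middle picture gives a C1-C3 separation of 1.37 Å at the transition state, C4-C9 measuring 1.42 Å at the saddle and C4-C2 measuring 1.36 Å in the transition state.

That leaves the two atoms I began with. The transition state has C9-C1 measuring 2.13 Å at the saddle. The forecast of 2.24 Å for C9-C1 lay 0.11 Å too long. The potential approximates ωB97M-V with def2-TZVPD.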